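`C[c:2]1[c:1](O)[c:3](C)[nH][c:7]1O`

Bonds to make and break come before anything else. C7-C3 forms. That is the one new bond, and nothing breaks as drawn. I write the whole step down to keep the labels straight: `C[c:2]1[c:1](O)[c:3](C)[nH][c:7]1O>>C[C:2]1=[C:1](O)[C:3]2(C)N[C:7]12O`.

I start from `C[c:2]1[c:1](O)[c:3](C)[nH][c:7]1O`. It is a five-membered ring of four carbons and one nitrogen. C7 and C3 both sit next to the nitrogen. C7 carries a hydroxyl group, C3 a methyl group. C2 carries a methyl group, C1 a hydroxyl group.

Now I join C7 to C3 across the ring. The nitrogen already bridges these two carbons, so a three-membered ring appears on one side. On the other side C7, C2, C1 and C3 make a four-membered ring. The product is bicyclic: `C[C:2]1=[C:1](O)[C:3]2(C)N[C:7]12O`. In the drawn product C7-C2 is a single bond. C1-C3 is a single bond as well. C1-C2 is the one double bond that remains.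

At the saddle point C7 and C3 form a ring of three atoms with the bridging nitrogen, while the reacting atoms C7, C2, C1 and C3 form the four-membered ring. I note that and move on.

What is open? How high is the barrier for this closure? How much does that number move when another level is applied to the same set of optimised geometries? What does the dispersion term do to it? And where does the product lie in energy?

I fix the convention now, to settle what each number means: the level is B3LYP-D3(BJ)/def2-SVP in the gas phase and the energies are given in electronic energy, unless something else is named; a barrier is counted from the minimum at the reactant end of the path.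

Barriers next. The calculation gives the following, level by level: on the geometries optimised at B3LYP-D3(BJ)/def2-SVP, the saddle point's and those of the minima on both sides, the barrier in electronic energy above the minimum at the reactant end of the path in the gas phase comes to 85.1 kcal/mol at B3LYP-D3(BJ)/def2-SVP, 85.1 kcal/mol at B3LYP/def2-SVP, 83.6 kcal/mol at M06-2X/def2-TZVP and 81.9 kcal/mol at ωB97M-V/def2-TZVP.

Reaction energies get their own look. At the geometry's own level the calculation gives a 69.5 kcal/mol reaction energy in electronic energy between the minima at the two ends of the path at B3LYP-D3(BJ)/def2-SVP in the gas phase. The calculation then gives a 68.9 kcal/mol reaction energy in electronic energy between the minima at the two ends of the path at B3LYP/def2-SVP//B3LYP-D3(BJ)/def2-SVP in the gas phase. Next comes a 63.7 kcal/mol reaction energy in electronic energy between the minima at the two ends of the path at M06-2X/def2-TZVP//B3LYP-D3(BJ)/def2-SVP in the gas phase. Then the calculation gives a 62.3 kcal/mol reaction energy in electronic energy between the minima at the two ends of the path at ωB97M-V/def2-TZVP//B3LYP-D3(BJ)/def2-SVP in the gas phase.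

Now the shifts, in the same order of levels. As for dispersion, at B3LYP-D3(BJ)/def2-SVP, in electronic energy, the D3(BJ) dispersion term moves the barrier, counted from the minimum at the reactant end of the path, by 0.0 kcal/mol, which counts as about the same. On the next level, going from B3LYP-D3(BJ)/def2-SVP to M06-2X/def2-TZVP//B3LYP-D3(BJ)/def2-SVP, in electronic energy in the gas phase, lowers the barrier, counted from the minimum at the reactant end of the path, by 1.5 kcal/mol. And then, going from B3LYP-D3(BJ)/def2-SVP to ωB97M-V/def2-TZVP//B3LYP-D3(BJ)/def2-SVP, in electronic energy in the gas phase, lowers the barrier, counted from the minimum at the reactant end of the path, by 3.1 kcal/mol.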